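`C=[C:5](/[CH:7]=[N:4]/N)[NH2:6]>>C=[C:5]=[CH:7][N:4](N)[NH2:6]` is the first reaction, and `Nc1nc[cH:12][cH:11][n:10]1>>NC1=[N+:10]=[C-:11][CH2:12]C=N1` is the second. Each is drawn as one molecule turning into one molecule, with all of its heavy atoms kept. One is an open chain and the other a ring, and the reading takes them one at a time.

The first reaction starts from an open chain of six heavy atoms, three carbons and three nitrogens. A methylene end is double-bonded to C5, and C5 carries two other substituents, the amino nitrogen N6 and C7. C7 bears one hydrogen and is double-bonded to N4, and N4 in turn carries a terminal amino group. The molecule is a hydrazone at one end and an enamine at the other, joined through the bond between C5 and C7. Its seven hydrogens sit two on the methylene end, one on C7 and two on each amino nitrogen.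

What changes is the place of one amino group. N6 leaves C5 and ends on N4, two bonds along the chain with C7 between them. In terms of bonds, C5-N6 breaks and N6-N4 forms. Those two are the bonds made or lost outright, and the other two changes lie on the path between them. C5-C7 rises to a double bond, and C7-N4 drops to a single bond. C5, C7, N4 and N6 form the ring of four atoms at the transition state, and each of its four sides is one of the bonds just named. The hydrogens all stay on the atoms that held them at the start, and the reaction touches no bond to hydrogen.

In the product C5 stands between two double bonds, one to the methylene carbon and one to C7, and the carbon part of the molecule is an allene. N4 has three single bonds, to C7, to the terminal amino group it already carried and to N6. What is there at the end and was absent at the start is an allene on one side and a chain of three nitrogens on the other. All barriers here stand at ωB97M-V/def2-TZVP on geometries from B3LYP-D3(BJ)/def2-SVP in the gas phase; each barrier is counted from the minimum at the reactant end of the path. A frequency calculation at B3LYP-D3(BJ)/def2-SVP gives the zero-point and thermal terms; the temperature is 298.15 K. For the first reaction, in kcal/mol: 97.8 in electronic energy, 95.6 with zero-point energy, 95.3 as an enthalpy, 96.1 as a free energy (harmonic, 1 atm), 96.1 as a free energy (low modes after Grimme, 1 M).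

The second reaction starts from a ring. The molecule is an aminopyrimidine: a six-membered ring of four carbons and two nitrogens, with an amino group on the carbon that stands between the two ring nitrogens. N10 is one of those ring nitrogens, C11 is its neighbour and carries H11, and C12 is the next ring carbon, with a hydrogen of its own. The ring closes through one unlabelled carbon, which bears a hydrogen, and the other ring nitrogen. Counted off the drawing, the molecule has seven heavy atoms and five hydrogens, three on ring carbons and two on the amino group.

What changes is the place of one hydrogen. H11 leaves C11 for the neighbouring ring atom C12. In terms of bonds, C11-H11 breaks and C12-H11 forms. C12-C11 drops to a single bond, and C11-N10 rises to a double bond. Three of the four named atoms, C11, C12 and H11, form a ring at the transition state, and C11-N10 lies outside it. Between heavy atoms nothing is made or lost outright, and the six-membered ring stays closed from start to end.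

In the product C12 is a ring methylene with two hydrogens, one of them the former H11. C11 has two bonded neighbours, N10 and C12, carries no hydrogen and is drawn with a formal negative charge. N10 stands between two double bonds, one to C11 and one to the carbon with the amino group, and is drawn with a formal positive charge. The reactant is drawn with no formal charges, and the product holds a pair of opposite charges on adjacent ring atoms. The amino group stays in place on its carbon. The barrier of the second reaction, kind by kind, in kcal/mol: 95.9 (electronic energy), 91.6 (with zero-point energy), 91.6 (enthalpy), 91.4 (free energy, harmonic, 1 atm), 91.4 (free energy, low modes after Grimme, 1 M).

Moving the standard state from 1 atm to 1 M leaves both free-energy barriers as they are: in each reaction one species goes in and one saddle point comes out. What is left of the last step once the standard state is set aside, 0.0 in the first reaction and 0.0 kcal/mol in the second, is the low modes' treatment after Grimme.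

Put next to one another, the two drawings have some things in common. Each starting molecule carries an amino group and three nitrogens in all. Each product ends with an atom set between two double bonds: a carbon in the allene of the first reaction, a ring nitrogen in the second. In each reaction one bond is made, one is lost, and two bonds alongside them change order. The contrasts stand on the page too. The travelling unit is a nitrogen with its two hydrogens in the first reaction and a lone hydrogen in the second. It crosses to an atom two bonds away in the first reaction and to the adjacent atom in the second. The first reaction is an open chain from end to end, and the second keeps its six-membered ring throughout. The first product is drawn free of formal charges and the second with a pair of them. Across the two drawings, one or more of the bonds that form or break in the second reaction end at a hydrogen atom, in the first reaction none does; both start from one molecule and end as one; the two are paired because their electronic barriers lie within 5.0 kcal/mol, their heavy atoms within three, they share no molecule and are not of one class. The first reaction's barrier is the higher in both: by 1.9 kcal/mol in electronic energy and by 4.7 kcal/mol in free energy (low modes after Grimme, 1 M), a gap wider by 2.8 kcal/mol. Zero-point energy changes the first reaction's barrier less the second's by +2.1, the step to enthalpy by -0.3, the step to free energy by +1.0 and the last step by 0.0 kcal/mol: +2.8 kcal/mol in all, from +1.9 kcal/mol in electronic energy to +4.7 kcal/mol in free energy (low modes after Grimme, 1 M); a plus raises the first reaction's barrier against the second's. Of the four steps zero-point energy moves the gap most; in 74 of every 100 pairs of this kind (a hydrogen at the changing bonds in one reaction alone; both from one molecule to one) drawn as this one is, computed alike, in which one step leads at all, the same step leads. With zero-point energy the second reaction's barrier changes by -4.3 and the first reaction's by -2.2 kcal/mol: the lower step, by 2.1 kcal/mol, is the second reaction's.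

C11-H11, the bond that breaks in the second reaction, sits on the ring carbon next to N10. In the calculation, the first reaction has seven modes above 2,500 cm-1 in the reactant and seven at the saddle point; the second has five and four; in both the first count equals the number of bonds to hydrogen atoms; in the second reaction one bond to hydrogen breaks, C11-H11, and one such mode is missing at the saddle point; in the first reaction none breaks and none is missing. Both drawings spread their bonds to hydrogen over amino groups and carbon atoms, and between the stretches of those bonds and everything else, the first reaction's zero-point step has -0.4 from the modes above 2,500 cm-1 and -1.8 kcal/mol from all other modes together, the second's -4.7 and +0.4 kcal/mol: the part of the modes above 2,500 cm-1 is the lower in the second reaction, by 4.3 kcal/mol. Within the pair at hand, where H11 passes from C11 to C12 in the second reaction, the zero-point step is the lower where a hydrogen is among the atoms whose bonds form or break, as in 79 of 100 pairs of this kind; here every pair of the kind is counted, whichever step leads, and only the two zero-point steps are compared. Stretches of bonds to hydrogen make up the modes above 2,500 cm-1; the second reaction's saddle point has one such stretch fewer than the reactant, that of the bond to hydrogen that breaks, and that stretch's zero-point energy comes off the barrier; of the 4.3 kcal/mol that the modes above 2,500 cm-1 put between the two zero-point steps, all other modes together take back 2.2 kcal/mol.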